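The forecaster could see the two drawn structures, `C[C@H]1[NH:2][C@H:3]1[C@H]1CO1` and `C[C@H]1[NH2+][C-]1[C@H]1CO1`, and the list of bonds that change. It could see no energy, no length and no geometry of the saddle point.

What do the structures say? The reactant is an aziridine that carries a methyl group on one ring carbon and an epoxide ring on the other, C3. In the step C3-H3 breaks and N2-H3 forms. C3 and N2 are directly bonded, so the hydrogen moves between neighbours and the reacting atoms make a ring of three. The product is drawn with a negative formal charge on C3 and a positive one on N2, and the aziridine ring stays closed.

How high should the barrier be? The forecaster reasoned that H3 would have to bridge C3 and N2 at very acute angles. It reasoned that the orbitals on the two ring atoms would point poorly toward the shared hydrogen. The carbon was thought to be a poor source of a proton. The forecaster held that the charge-separated product would lie much above the reactant with no surroundings to steady its charges. From all this a very high barrier was expected.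

Where should the transition state lie? The forecaster argued that a step so costly in energy would have its transition state close to the product. The bond from carbon to H3 was expected to be stretched well past its normal length, and the bond from nitrogen to H3 was expected to be almost made.

What geometry does the calculation find? At the start the calculation gives C3-H3 measuring 1.10 Å at the reactant end of the path. The saddle point has N2-H3 at 1.19 Å and C3-H3 at 1.37 Å at the transition state, and in the ylide the calculation gives N2-H3 measuring 1.02 Å at the product end of the path.

How far have the bonds changed there? For what comes next, the bond orders are of Wiberg's kind, in the IAO basis and the charges are IAO charges, at B3LYP-D3(BJ)/def2-SVP. The calculation gives an N2-H3 bond order of 0.50 at the transition state and a C3-H3 bond order of 0.39. By this count, on average the two forming and breaking bonds stand at 57% of their change in bond order. On the carbon the calculation puts C3 with a charge of -0.05 e at the reactant end of the path and then C3 with a charge of -0.24 e at the transition state.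

What does the step cost? Here energies are given in electronic energy at ωB97M-V/def2-TZVP//B3LYP-D3(BJ)/def2-SVP in the gas phase, unless something else is named, and a barrier is counted from the minimum at the reactant end of the path. The calculation gives a barrier of 64.9 kcal/mol in electronic energy above the minimum at the reactant end of the path at ωB97M-V/def2-TZVP//B3LYP-D3(BJ)/def2-SVP in the gas phase. For the whole step it gives a reaction energy of 45.0 kcal/mol in electronic energy between the minima at the two ends of the path at ωB97M-V/def2-TZVP//B3LYP-D3(BJ)/def2-SVP in the gas phase.

Now the guesses, one at a time. On the height: the blind forecast of 62.0 kcal/mol for the barrier in electronic energy above the minimum at the reactant end of the path at ωB97M-V/def2-TZVP//B3LYP-D3(BJ)/def2-SVP in the gas phase came out 2.9 kcal/mol too low. On the new bond: the blind forecast of 1.22 Å for N2-H3 at the transition state came out 0.03 Å too long, which counts as a hit. On the old bond: the forecast of 1.48 Å for C3-H3 came out 0.11 Å too long, which counts as a hit. On the place along the path: the blind forecast that the transition state would be late does not hold: the transition state is central.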